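Around the reacting atoms of `C1CN(C(N(c2cc(Cl)c(Sc3nc4c(s3)cccc4)c[c:2]2)C[CH:4]=[CH2:1])=O)CCN1C>>s1c(nc2c1cccc2)Sc1c[c:2]2[C@H:4](CN(c2cc1Cl)C(N1CCN(C)CC1)=O)[CH2:1]`, the groups can be read straight off the drawing. C2 is an aromatic ring carbon bearing the unpaired electron. One of its ring neighbours carries a hydrogen; the other carries the nitrogen atom. The chlorine stands para to C2, and the sulfur atom that links the benzothiazole ring sits on the carbon beyond the hydrogen-bearing neighbour. The nitrogen bears two other groups: a carbonyl joined to the methylpiperazine ring, and the allyl group, whose methylene carbon stands on C4. C4 carries one hydrogen and is double-bonded to C1, the terminal methylene carbon.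

As drawn, the step is a five-membered ring closure by an aryl radical on an allyl group.

Which bonds change? C4-C2 forms, and C1-C4 drops to a single bond. The new ring runs through C2, C4, the allyl methylene carbon, the nitrogen and the aromatic carbon that bears it. In the product, C1 is the carbon with the unpaired electron, and it stands outside this ring as a methylene group on C4.

How far apart do C4 and C2 stand at the transition state, and what has become of C1-C4?

Computed, the double bond appears as C1-C4 measuring 1.32 Å at the path's reactant end. The computation gives C4-C2 measuring 2.33 Å in the transition structure, alongside C1-C4 measuring 1.34 Å at the saddle. Beside these stand C4-C2 measuring 1.52 Å at the product end of the path and C1-C4 measuring 1.49 Å at the product end.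

How high is the barrier to this closure? For the energies, gas-phase electronic energy is meant, measured from the reactant-side minimum. The neural network potential OrbMol v2 gave structures and energies. The closure has a 3.0 kcal/mol barrier. One initial conformer stands behind the barrier.

And where does the step finish? The computation yields a reaction energy of -35.1 kcal/mol, between the two end minima. The potential was built to copy ωB97M-V in def2-TZVPD.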